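The starting molecule as drawn is `c1cc(-[c:5]2[cH:10][cH:1][c:8]([O:6][CH2:7][CH:12]=[CH2:11])[cH:4][cH:2]2)ccn1`. Oxygen O6 sits on ring carbon C8 and carries an allyl chain: the methylene C7 is bound to O6, then comes C12, and C12 is joined by a double bond to the terminal methylene C11. Next to C8 stands ring carbon C1, which bears a single hydrogen. Opposite C8 in the six-membered carbon ring, C5 carries a pyridine ring, joined through the carbon opposite its nitrogen. Neither C7 nor C11 bears a substituent.

What has to change to reach the product? The product as drawn is `[CH2:7]=[CH:12][CH2:11][C@H:1]1[CH:10]=[C:5](c2ccncc2)[CH:2]=[CH:4][C:8]1=[O:6]`: the allyl chain now stands on C1, and C8 carries a carbonyl oxygen. C1-C11 forms in this step and O6-C7 breaks. C8-O6 rises to a double bond, C7-C12 rises to a double bond, and C12-C11 drops to a single bond. In the ring, C1-C10 drops to a single bond and C10-C5 rises to a double bond.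

What separates the two paths? The bonds that form and break are the same on both, and both end in the same product as drawn. The paths go by two names, chair and boat. At the saddle point, the six atoms of the ring in which the bonds form and break lie roughly as in the chair form of cyclohexane on the one path, and roughly as in its boat form on the other.

What would one expect from the structures alone? The forecaster reasoned that the chair would keep the six atoms of the ring well separated. It argued that the boat would bring C7 and C11 into an eclipsed relationship with the plane of the carbon ring and would create repulsion between the allyl hydrogens and the ring atoms. The forecaster thought that the flat ring would narrow the advantage of the chair and that it would leave that advantage in place. The forecaster reasoned that the pyridine ring would act on both transition states alike. The forecaster expected that the chair path would have the lower barrier. It also guessed a size for the gap between the two barriers.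

Here the level is ωB97M-V/def2-TZVP//B3LYP-D3(BJ)/def2-SVP in the gas phase, energies are told in electronic energy and a barrier is measured from the reactant at its lowest located minimum, save where something else is named. The blind forecast that the chair path would have the lower barrier holds: the barrier in electronic energy above the reactant at its lowest located minimum at ωB97M-V/def2-TZVP//B3LYP-D3(BJ)/def2-SVP in the gas phase on the chair path, 40.9 kcal/mol, is lower than that on the boat path, 45.5 kcal/mol. On the size of the gap, the blind forecast of 3.0 kcal/mol for the gap by which the chair path would lie below the other, both barriers taken in electronic energy above the reactant at its lowest located minimum at ωB97M-V/def2-TZVP//B3LYP-D3(BJ)/def2-SVP in the gas phase, came out 1.6 kcal/mol too small, which counts as a hit.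

Now the two saddle points, one path at a time. By bond order is meant the Wiberg bond order in the IAO basis, at B3LYP-D3(BJ)/def2-SVP. The chair path reaches C1-C11 at 2.21 Å and O6-C7 at 2.16 Å at the chair transition state, and there the two forming and breaking bonds have made 55% of their change in bond order on average. O6-C7 is further along than C1-C11 at the chair transition state. The boat path reaches C1-C11 at 2.28 Å and O6-C7 at 2.23 Å at the boat transition state, and there the two forming and breaking bonds have made 56% of their change in bond order on average. At the boat transition state, C1-C11 is less advanced than O6-C7.

What does this make of the fork? The chair path is favoured over the boat path, of the paths computed, and the barrier in electronic energy above the reactant at its lowest located minimum at ωB97M-V/def2-TZVP//B3LYP-D3(BJ)/def2-SVP in the gas phase of the chair path lies 4.6 kcal/mol below that of the boat path.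

What sets the two transition states apart? Along the path, the transition state is central in both paths. As for the progress of the bonds, the mean share of their change in bond order that the two forming and breaking bonds have made at the boat transition state, 56%, and that at the chair transition state, 55%, are about the same. On synchronicity, the synchronicity at the chair transition state, 0.70, is larger than that at the boat transition state, 0.64. Between the two ends of each path, the reaction energy in electronic energy between the reactant and the product, each at its lowest located minimum at ωB97M-V/def2-TZVP//B3LYP-D3(BJ)/def2-SVP in the gas phase on the boat path, 10.2 kcal/mol, and that on the chair path, 10.2 kcal/mol, are about the same. A second pair of barriers completes the comparison: the barrier in electronic energy above the reactant at its lowest located minimum at B3LYP-D3(BJ)/def2-SVP in the gas phase on the boat path, 38.2 kcal/mol, is higher than that on the chair path, 35.1 kcal/mol.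

And how does the C1-C11 distance at the transition state go with the barrier?

In this pair the lower barrier in electronic energy above the reactant at its lowest located minimum at ωB97M-V/def2-TZVP//B3LYP-D3(BJ)/def2-SVP in the gas phase goes with the shorter C1-C11 distance at the transition state.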